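On seeing the two structures, the forecaster thought of a double hydrogen transfer in one pass. As drawn, `C=CNC` carries one hydrogen on nitrogen and three on the methyl carbon next to it, and `C=C(C)C` offers a carbon-carbon double bond. The labelled reaction is `C[C:4](C)=[CH2:3].C=C[NH:8][CH3:6]>>C=C[N:8]=[CH2:6].C[CH:4](C)[CH3:3]`. To fix the names, partner A is `C=C[NH:8][CH3:6]`, which bears H8, C6, N8 and H6, and partner B is `[CH2:3]=[C:4](C)C`, which bears C3 and C4.

What has to change can be read off the drawing. H8-N8 breaks and H6-C6 breaks on the amine side. C4-H8 forms and C3-H6 forms on the olefin side. C6-N8 rises to a double bond, and C4-C3 drops to a single bond. The reacting atoms C3, C4, H8, N8, C6 and H6 close a ring of six atoms at the transition state.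

How costly should this be? The forecaster reasoned that the methyl hydrogen has no help beyond the neighbouring nitrogen lone pair. It reasoned that the hydrogen on nitrogen is also reluctant to go, since that lone pair is shared with the vinyl group, but this reason is mistaken: such sharing makes an N-H hydrogen easier to remove. The forecaster judged the payoff of making the new carbon-nitrogen double bond to be limited. A lot of bond stretching would be needed before any new bonding is felt, so the barrier was expected to be high.

How should the saddle point look? The forecaster pictured both hydrogens roughly midway between the atoms they leave and the atoms they join. It thought that the hydrogen on nitrogen would depart more readily than the one on the methyl carbon. The new bond to C4 should then be the tighter of the two, and the new bond to C3 was expected to wait for the methyl bond to stretch, a bond the forecaster mistook for the stiffer one, though N-H has the larger force constant. The forecaster concluded that the transition state should sit in the middle of the path.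

Now the geometry of the optimised saddle point, beginning with the hydrogen that leaves the methyl group. On the reactant side the structure has H6-C6 at 1.10 Å at the reactant end of the path. At the saddle point the same hydrogen is found with H6-C6 at 1.48 Å at the transition state, and on the olefin side with C3-H6 at 1.29 Å. For this distance, the forecast of 1.55 Å for C3-H6 was 0.26 Å too long.

The other hydrogen comes next. It starts with H8-N8 at 1.01 Å at the reactant end of the path. In the computed transition structure it shows H8-N8 at 1.21 Å at the transition state and C4-H8 at 1.45 Å. The forecast of 1.45 Å for C4-H8 was exactly right, which counts as a hit.

How far have the bonds come at that point? A convention is needed for this: by bond order is meant the Wiberg bond order in the IAO basis, by charge the IAO charge, at B3LYP-D3(BJ)/def2-SVP. For the methyl hydrogen, H6-C6 has made 61% of its change in bond order at the transition state, and C3-H6 has made 59% of its change in bond order. For the hydrogen from nitrogen, H8-N8 has made 39% of its change in bond order, and C4-H8 has made 38% of its change in bond order. The guess that this hydrogen would depart more readily, making the new bond to C4 the tighter one, did not hold. Over the set, the four forming and breaking bonds have made 49% of their change in bond order on average. The calculation also assigns a synchronicity of 0.85 at the transition state. On the place of the saddle point along the path, the blind forecast that the transition state would be central holds: the saddle point is central.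

What does it cost each molecule to reach this shape? The energies need their convention: the level is ωB97M-V/def2-TZVP//B3LYP-D3(BJ)/def2-SVP in the gas phase and the energies are given in electronic energy, unless something else is named; a barrier is counted from the separated molecules. Split into parts, the 57.0 kcal/mol of electronic energy to distort partner A, the 19.9 kcal/mol of electronic energy to distort partner B and the electronic interaction energy of -36.0 kcal/mol between them add up to the barrier of 40.9 kcal/mol in electronic energy above the separated molecules at B3LYP-D3(BJ)/def2-SVP in the gas phase.

How high is the barrier in the end? The calculation finds a barrier in electronic energy above the separated molecules at ωB97M-V/def2-TZVP//B3LYP-D3(BJ)/def2-SVP in the gas phase that comes to 51.4 kcal/mol. Set against that number, the blind forecast of 46.0 kcal/mol for the barrier in electronic energy above the separated molecules at ωB97M-V/def2-TZVP//B3LYP-D3(BJ)/def2-SVP in the gas phase was 5.4 kcal/mol too low.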